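Notes to self: ketene plus aromatic aldehyde, one step, and I want to walk it from end to end.

Start with the drawing. The ketene `C[CH:2]=[C:5]=O` carries a methyl group and one hydrogen on C2. C2 is double-bonded to C5, and C5 has a second double bond, to its own oxygen, with no other substituent on it. The other partner, `N#Cc1cccc([CH:6]=[O:8])c1`, is an aldehyde: C6 carries one hydrogen, is double-bonded to O8 and is attached to a benzene ring. That ring has a cyano group meta to the aldehyde.

The product `C[C@H]1C(=O)O[C@H]1c1cccc(C#N)c1` is drawn with a four-membered ring made of three carbons and one oxygen. One of those carbons is a carbonyl carbon, and the methyl group and the cyanophenyl ring stand on the two ring carbons next to each other.

Now the labels. C2-C6 is a new bond and C5-O8 is a new bond, and these two close the ring. C2-C5 drops to a single bond, and C6-O8 drops to a single bond. C5 ends up with one double bond, to the oxygen it started with. C2 and C6 each keep their hydrogen and their substituent, and both are drawn as stereocentres in the product. The cyano group stands on no bond that changes.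

What is open? How high is the climb, and where on the path does the transition state lie? How many stages does the path have? Do C2-C6 and C5-O8 change together or one after the other?

Conventions, to keep straight: barriers are counted from the complex of the two partners; unless something else is named they are given in electronic energy, in the gas phase, at B3LYP-D3(BJ)/def2-SVP. Also, by bond order is meant the Wiberg bond order in the IAO basis.

The things to look at in the molecule are the two gaps between the partners: one from the methyl-bearing carbon to the aldehyde carbon, the other from the central ketene carbon to the aldehyde oxygen. On the climb, at 26% of the stretch of the path in which the bonds change the electronic energy at B3LYP-D3(BJ)/def2-SVP in the gas phase is 24.2 kcal/mol above the complex of the two partners, with C2-C6 at 2.47 Å (bond order 0.21), C5-O8 at 1.76 Å (0.43).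

Next, the top of the climb. The transition state lies at 28% of the stretch of the path in which the bonds change, and judged by how far the bond changes have come, the transition state is early. For its height the calculation gives a barrier in electronic energy above the complex of the two partners at B3LYP-D3(BJ)/def2-SVP in the gas phase that comes to 24.4 kcal/mol, and beside it stands a barrier in electronic energy above the complex of the two partners at ωB97M-V/def2-TZVP//B3LYP-D3(BJ)/def2-SVP in the gas phase that comes to 28.3 kcal/mol.

Which of the two new bonds has come further at that saddle point? At the transition state, C2-C6 is less advanced than C5-O8. And over the whole stretch, where does each new bond reach the middle of its change? C5-O8 is half changed at 29% of the stretch of the path in which the bonds change, and C2-C6 is half changed at 45% of that stretch.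

How many stages, then? The path has a single stage.

Past the saddle point, the same pair of new bonds and the energy are what to read again. Next on the path, at 74% of the stretch of the path in which the bonds change the electronic energy at B3LYP-D3(BJ)/def2-SVP in the gas phase is 6.3 kcal/mol above the complex of the two partners, with C2-C6 at 1.82 Å (bond order 0.81), C5-O8 at 1.40 Å (0.93).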